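`F[C@@H:9]([CH:2]=[CH2:1])[CH2:6][C:7](Cl)=[CH2:8]`

The ring in which the bonds change holds six atoms at the saddle point, C1, C2, C9, C6, C7 and C8, and the step as drawn is `F[C@@H:9]([CH:2]=[CH2:1])[CH2:6][C:7](Cl)=[CH2:8]>>F/[CH:9]=[CH:2]/[CH2:1][CH2:8][C:7](Cl)=[CH2:6]`.

What happens to the bonds? Read from the two structures, C1-C8 forms and C9-C6 breaks. C2-C9 rises to a double bond and C6-C7 rises to a double bond, while C1-C2 drops to a single bond and C7-C8 drops to a single bond. C9 carries the fluorine and C7 the chlorine in both structures. As drawn, from left to right, this step is a Cope rearrangement.

Where do the geometries come from? The saddle point and the minima on both sides were optimised at B3LYP-D3(BJ)/def2-SVP in the gas phase, and at the saddle point the six atoms of the ring lie as a boat. Every other level in this text is a single point on those geometries. The setting, unless another is named: electronic energy, B3LYP-D3(BJ)/def2-SVP, the gas phase, with a barrier measured from the reactant at its lowest located minimum.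

Which way does each of the other levels shift the barrier, and by how much? And what does the dispersion term do to it? At B3LYP-D3(BJ)/def2-SVP, in electronic energy, the D3(BJ) dispersion term lowers the barrier, counted from the reactant at its lowest located minimum, by 3.0 kcal/mol.

The next level brings another basis set. With B3LYP-D3(BJ)/def2-SVP as the reference, B3LYP-D3(BJ)/6-31G(d)//B3LYP-D3(BJ)/def2-SVP moves the barrier, counted from the reactant at its lowest located minimum, by no more than 0.6 kcal/mol, in electronic energy in the gas phase: the two values count as about the same.

The two levels after it share one functional and differ in basis set. With B3LYP-D3(BJ)/def2-SVP as the reference, M06-2X/6-311+G(d,p)//B3LYP-D3(BJ)/def2-SVP gives a barrier, counted from the reactant at its lowest located minimum, that is 4.2 kcal/mol higher, in electronic energy in the gas phase. With B3LYP-D3(BJ)/def2-SVP as the reference, M06-2X/def2-TZVP//B3LYP-D3(BJ)/def2-SVP gives a barrier, counted from the reactant at its lowest located minimum, that is 4.4 kcal/mol higher, in electronic energy in the gas phase.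

The last level brings a functional of its own. With B3LYP-D3(BJ)/def2-SVP as the reference, ωB97M-V/def2-TZVP//B3LYP-D3(BJ)/def2-SVP gives a barrier, counted from the reactant at its lowest located minimum, that is 6.3 kcal/mol higher, in electronic energy in the gas phase.

How high is the barrier itself at each level? Keeping the structures of the saddle point and of the minima on both sides as B3LYP-D3(BJ)/def2-SVP gave them, the barrier in electronic energy above the reactant at its lowest located minimum in the gas phase is 39.3 kcal/mol at B3LYP-D3(BJ)/def2-SVP, 42.3 kcal/mol at B3LYP/def2-SVP, 38.7 kcal/mol at B3LYP-D3(BJ)/6-31G(d), 43.5 kcal/mol at M06-2X/6-311+G(d,p), 43.7 kcal/mol at M06-2X/def2-TZVP and 45.6 kcal/mol at ωB97M-V/def2-TZVP.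

What separates reactant and product in energy? The calculation places a -0.2 kcal/mol reaction energy at B3LYP-D3(BJ)/def2-SVP in the gas phase, in electronic energy, between the reactant and the product, each at its lowest located minimum on this step. Beside it stands a 0.2 kcal/mol reaction energy at B3LYP/def2-SVP//B3LYP-D3(BJ)/def2-SVP in the gas phase, in electronic energy, between the reactant and the product, each at its lowest located minimum. Next comes a 0.1 kcal/mol reaction energy at B3LYP-D3(BJ)/6-31G(d)//B3LYP-D3(BJ)/def2-SVP in the gas phase, in electronic energy, between the reactant and the product, each at its lowest located minimum. The two levels that share one functional give a 0.7 kcal/mol reaction energy at M06-2X/6-311+G(d,p)//B3LYP-D3(BJ)/def2-SVP in the gas phase, in electronic energy, between the reactant and the product, each at its lowest located minimum and a 0.5 kcal/mol reaction energy at M06-2X/def2-TZVP//B3LYP-D3(BJ)/def2-SVP in the gas phase, in electronic energy, between the reactant and the product, each at its lowest located minimum. The step closes with a 0.6 kcal/mol reaction energy at ωB97M-V/def2-TZVP//B3LYP-D3(BJ)/def2-SVP in the gas phase, in electronic energy, between the reactant and the product, each at its lowest located minimum.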